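In `C/[C:6]([CH:8]=[CH2:9])=[CH:1]\COC/[CH:4]=[CH:5]/C(F)(F)F>>C[C:6]1=[CH:8][CH2:9][C@@H:5](C(F)(F)F)[C@@H:4]2COC[C@H:1]12` no bond breaks outright: the two bonds to be made are C9-C5 and C1-C4. The step drawn here, read from left to right, is an intramolecular Diels-Alder reaction. The reactant is an open-chain ether, and both unsaturated parts lie in this one molecule. On one side of the oxygen stands the diene, the four carbons C9, C8, C6 and C1, with the double bonds C9-C8 and C6-C1 joined by the single bond C8-C6. C9 is a terminal methylene carbon, and C8 bears one hydrogen. C6 bears a methyl group. C1 bears one hydrogen and a methylene group that links it to the ether oxygen; across C6-C1 this methylene group stands trans to C8. On the other side of the oxygen, a second methylene group links it to C4, and C5-C4 is the double bond of the dienophile. C4 bears one hydrogen. C5 bears one hydrogen and a trifluoromethyl group, which stands trans to the methylene group across C5-C4. The tether between C1 and C4 is thus three atoms long: methylene, oxygen, methylene. C9-C8, C6-C1 and C5-C4 each drop to a single bond, and C8-C6 rises to a double bond. The product has a new six-membered carbocycle, made up of C1, C6, C8, C9, C5 and C4, and a new five-membered ring that holds the oxygen; the two rings share C1-C4. C1, C4 and C5 are now stereocentres, each bearing one hydrogen, with the configurations as drawn. Geometries from B3LYP-D3(BJ)/def2-SVP; on them electronic energies in the gas phase, barriers from the reactant at its lowest located minimum. From B3LYP-D3(BJ)/def2-SVP to B3LYP-D3(BJ)/def2-TZVP this step's barrier goes from 20.2 kcal/mol to 23.4 kcal/mol: by +3.2 kcal/mol. Among the 329 steps of its class computed alike the median move is +2.9 kcal/mol; between +1.6 kcal/mol and +4.2 kcal/mol lie eight of ten: this step lies inside that span. Add the class's median to a barrier at B3LYP-D3(BJ)/def2-SVP: in eight of ten or more of these steps the sum lay within 1.3 kcal/mol of the barrier at B3LYP-D3(BJ)/def2-TZVP; on a next step of the class allow for as much. On this step itself 20.2 kcal/mol with the median added gives 23.1 kcal/mol, 0.3 kcal/mol from the 23.4 kcal/mol at B3LYP-D3(BJ)/def2-TZVP: within that allowance.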